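The frontier orbitals open the question of this step, `O=[C:6]=[C:2](Cl)Cl.CC[C:5]#[C:7]Cl>>CC[C:5]1=[C:7](Cl)[C:2](Cl)(Cl)[C:6]1=O`. Partner A is `O=[C:6]=[C:2](Cl)Cl`, which bears C2 and C6, and partner B is `CC[C:5]#[C:7]Cl`, which bears C5 and C7. The orbitals to compare are the HOMO of partner A at -6.5 eV at B3LYP-D3(BJ)/def2-SVP and the LUMO of partner A at -2.6 eV at B3LYP-D3(BJ)/def2-SVP. Beside them stand the HOMO of partner B at -7.0 eV at B3LYP-D3(BJ)/def2-SVP and the LUMO of partner B at 1.0 eV at B3LYP-D3(BJ)/def2-SVP.

Which pairing of a filled orbital with an empty one lies closer? In the calculation, the gap from the HOMO of partner A to the LUMO of partner B at B3LYP-D3(BJ)/def2-SVP, 7.5 eV, is larger than the gap from the HOMO of partner B to the LUMO of partner A at B3LYP-D3(BJ)/def2-SVP, 4.4 eV.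

What has to happen to the bonds? As drawn, from left to right, this step is a [2+2] cycloaddition of a ketene with an alkyne to a cyclobutenone. The two carbons of the ketene are C2 and C6, and the two carbons of the alkyne are C5 and C7. Two bonds form, C2-C7 and C6-C5. C2-C6 drops to a single bond, and C5-C7 drops to a double bond. The drawn product holds a ring of four carbon atoms.

Which groups sit on the reacting atoms? Two chlorines stand on C2 and the oxygen on C6. The ethyl group stands on C5 and one chlorine on C7.

What does the saddle point look like? Here bond orders are Wiberg bond orders in the IAO basis and charges are IAO charges, at B3LYP-D3(BJ)/def2-SVP. The optimised structure has lengths of 2.91 Å for C2-C7 and 1.78 Å for C6-C5 at the transition state.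

How far has each new bond come? The structure carries a bond order of 0.09 for C2-C7 and a bond order of 0.50 for C6-C5. In terms of progress, C2-C7 has covered 9% of the way to its product bond order, and C6-C5 has covered 50% of the way to its product bond order. Which of the two has come further? C6-C5 is further along than C2-C7 at the transition state.

And the two old multiple bonds? They stand at a bond order of 1.46 for C2-C6 at the transition state and a bond order of 2.23 for C5-C7.

Where between reactant and product does this point lie? The saddle point is early, and the two forming bonds have made 29% of their change in bond order on average at the transition state.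

Which partner gives electrons on the way there? Partner B has given up 0.31 e of charge at the transition state, and partner A has taken up 0.31 e of charge at the transition state. On C6, the carbon bearing the oxygen, the calculation has a charge of 0.42 e on C6 at the reactant end of the path and a charge of 0.30 e on C6 at the transition state.

How high is the climb to this point? What follows is electronic energy at ωB97M-V/def2-TZVP on geometries from B3LYP-D3(BJ)/def2-SVP in the gas phase, with each barrier counted from the separated molecules, wherever nothing else is named. The step comes out with a 15.6 kcal/mol barrier above the separated molecules, in electronic energy at ωB97M-V/def2-TZVP//B3LYP-D3(BJ)/def2-SVP in the gas phase.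

Where does the step end? The path closes with a -63.1 kcal/mol reaction energy between the separate, relaxed molecules of the two sides, in electronic energy at ωB97M-V/def2-TZVP//B3LYP-D3(BJ)/def2-SVP in the gas phase.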